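`[F:6][C:4][F:3].CC(C)CC(C)(C)[C:7]#[CH:2]>>CC(C)CC(C)(C)[C:7]1=[CH:2][C:4]1([F:6])[F:3]`

`[F:6][C:4][F:3].CC(C)(c1ccccc1)[C:7]#[CH:2]>>CC(C)(c1ccccc1)[C:7]1=[CH:2][C:4]1([F:6])[F:3]`

Read from left to right, both reactions drawn here are of one class: each is an addition of a singlet carbene to an alkyne (a cyclopropene forms).

The single change between the two structures is one group: the isobutyl member carries an isobutyl group where the phenyl member carries a phenyl group. The carbene in both members is difluorocarbene, whose carbon C4 bears F3 and F6. The other reactant in each is a terminal alkyne: C2 bears the hydrogen, and C7 is bonded to a carbon that bears two methyl groups and the changed group. That carbon stands next to the reacting atom C7, and the attachment atom of the changed group lies two bonds from C7. Two bonds form in each reaction, C4-C2 and C4-C7, and no bond breaks as drawn. C2-C7, drawn as a triple bond in the alkyne, is drawn as a double bond in the product. Each product is a cyclopropene, a three-membered carbon ring with one double bond. Its ring atoms are C2, C4 and C7: C4 carries F3 and F6, C2 keeps its hydrogen, and C7 carries the substituted carbon that it carries in the alkyne.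

At 1.0 kcal/mol or less a gap counts as too close to call; the energies at both levels rest on the geometries optimised at B3LYP-D3(BJ)/def2-SVP; the zero of both barriers is the separated molecules; electronic energy and the gas phase apply to every barrier here.

The isobutyl member's barrier stands at 8.4 kcal/mol and the phenyl member's at 10.1 kcal/mol at B3LYP/def2-SVP; the gap is 1.7 kcal/mol, and the lower barrier is the isobutyl member's.

The barriers at B3LYP-D3(BJ)/def2-SVP are 3.6 kcal/mol for the isobutyl member and 5.7 kcal/mol for the phenyl member; the gap is 2.1 kcal/mol, and the lower barrier is the isobutyl member's.

The isobutyl member's barrier moves by -4.8 kcal/mol from B3LYP/def2-SVP to B3LYP-D3(BJ)/def2-SVP, the phenyl member's by -4.4 kcal/mol; the gap, the phenyl member's barrier less the isobutyl member's, goes from +1.7 kcal/mol to +2.1 kcal/mol: a move of 0.4 kcal/mol.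

Over 79 counted pairs, made of 36 reactions of this class, the median size of a barrier's move is 4.4 kcal/mol, that of a gap's move 0.3 kcal/mol; 0.7 kcal/mol or less is the move of eight gaps in ten; 24 of the pairs have a gap that is called at B3LYP/def2-SVP: at B3LYP-D3(BJ)/def2-SVP the order is kept in 21 of these, turned round in none and too close to call in 3; the count takes in this pair too.

When a further pair of the class is taken up, what the gap is at B3LYP/def2-SVP serves as the estimate at B3LYP-D3(BJ)/def2-SVP, and eight of ten stay within 0.7 kcal/mol of that; a barrier by itself moves by 4.4 kcal/mol in the median, at least twice as far as a gap (0.3 kcal/mol); the 0.7 kcal/mol comes from the spread of the gaps' moves and says nothing of the error of either level.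

With 0.4 kcal/mol, the move of this pair's gap lies within the allowance of 0.7 kcal/mol; the pair's order holds: the isobutyl member has the lower barrier at B3LYP/def2-SVP and at B3LYP-D3(BJ)/def2-SVP.

How often such an estimate holds was counted on some computed cases of the class; for further cases it may hold less often.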